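In the reaction as drawn, `C1COC([N+:2]([CH-:7][CH:9]=[CH2:6])=[CH2:8])O1>>C1COC([N:2]2[CH:7]=[CH:9][CH2:6][CH2:8]2)O1`, the two carbons that become bonded, C8 and C6, are both methylene ends: C8 is doubly bonded to the positively charged nitrogen N2, and C6 is doubly bonded to C9. As drawn, from left to right, this step is a 1,5-electrocyclisation of a C-vinyl azomethine ylide. On the reactant side, `[CH2:6]=[CH:9][CH-:7][N+:2](=[CH2:8])C1OCCO1` is neutral overall with two formal charges: the positive one stands on N2, and the negative one on C7, a carbon with one hydrogen that lies between N2 and C9. The third substituent on N2 is a dioxolane ring, attached through the carbon that lies between its two oxygens. On the product side, `[CH:9]1=[CH:7][N:2](C2OCCO2)[CH2:8][CH2:6]1` has no formal charges and contains two rings of five atoms: the dioxolane and a new ring made up of N2, C7, C9, C6 and C8. C8-C6 is the new bond, and it closes this ring. As drawn, no bond breaks outright. N2-C8 drops to a single bond, and C9-C6 drops to a single bond. C7-C9 rises to a double bond, which stands next to N2 in the product ring. Both C8 and C6 are methylene groups in the product.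
By reaction energy is meant the difference between the reactant and the product, each at its lowest located minimum; all energies are electronic energies in the gas phase; only the level of the energy changes: the geometries are those of B3LYP-D3(BJ)/def2-SVP. This step's reaction energy is -40.4 kcal/mol at B3LYP-D3(BJ)/def2-SVP and -38.3 kcal/mol at B3LYP-D3(BJ)/def2-TZVP; the shift is +2.1 kcal/mol. Over 124 counted steps of this class, shifts run from +2.3 kcal/mol to +3.9 kcal/mol in eight cases of ten, with a median of +2.9 kcal/mol; this step, one of those counted, lies under that span. On a further step of the class, add 2.9 kcal/mol to its reaction energy at B3LYP-D3(BJ)/def2-SVP to estimate the one at B3LYP-D3(BJ)/def2-TZVP, allowing 1.0 kcal/mol, that span's farthest reach from its median; such a margin covers the move from one level to the other and says nothing of the error left at the second. Applied to this step, the rule turns -40.4 kcal/mol into -37.5 kcal/mol (plus 2.9 kcal/mol); the value computed at B3LYP-D3(BJ)/def2-TZVP is -38.3 kcal/mol, a gap of 0.8 kcal/mol, inside the margin; since the margin is the span's longer side, a step beyond the end nearer the median can still lie inside it. With the geometries unchanged, a better level, ωB97M-V/def2-TZVP, gives this step a reaction energy of -48.7 kcal/mol.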